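Student: Can you walk me through this step, bond by bond, starting from the drawing?

Tutor: Gladly, and we start with the drawing itself: `COC(=O)[N-:9]/[N+:8](C)=[N:7]/C.O=[N+]([O-])[CH:6]=[CH2:3]>>COC(=O)[N:9]1[N:8](C)[N:7](C)[CH2:3][C@@H:6]1[N+](=O)[O-]`. Read along the three nitrogens of the first partner. N9 carries the methoxycarbonyl group and the formal negative charge. N8, the middle nitrogen, carries a methyl group and the formal positive charge. N7 carries a methyl group and is double-bonded to N8. Now the alkene. C6 carries the nitro group and one hydrogen, and C3 is the methylene end, double-bonded to C6. On the right of the arrow, N7 is joined to C3 and N9 to C6. Two bonds form, N7-C3 and N9-C6. C3-C6 drops to a single bond, and N7-N8 drops to a single bond as well. The new ring holds five atoms: N9, N8, N7, C3 and C6. The nitro group stays on C6, next to N9, and the methoxycarbonyl group stays on N9.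

As drawn, from left to right, this step is a 1,3-dipolar cycloaddition of an azimine to an alkene.

The drawing tells us what is joined to what. It leaves open the path between the two sides, and for that we turn to the calculation. Two conventions come along. Energies are given in electronic energy at B3LYP-D3(BJ)/def2-SVP in the gas phase, unless something else is named, and a barrier is counted from the complex of the two partners. The bond orders are of Wiberg's kind, in the IAO basis.

Where on the path does the transition state lie? The transition state is reached at 39% of the stretch of the path in which the bonds change. At the transition state the reacting atoms form a ring of five atoms, and its shape is exo.

How high is it? The calculation gives a 9.2 kcal/mol barrier in electronic energy above the complex of the two partners at B3LYP-D3(BJ)/def2-SVP in the gas phase. Right beside it stands a 13.3 kcal/mol barrier in electronic energy above the complex of the two partners at ωB97M-V/def2-TZVP//B3LYP-D3(BJ)/def2-SVP in the gas phase.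

How far have the two forming bonds come at that point? Early or late is judged here by the bond orders: on average the two forming bonds have come 35% of their way at the transition state (early under 40%, late over 60%), which makes it early; the place on the way, in per cent of the stretch, is a second measure. And which of them has come further? N7-C3 is further along than N9-C6 at the transition state.

Do N7-C3 and N9-C6 change together or one after the other? Along the path N7-C3 changes before N9-C6. In figures, N7-C3 is half changed at 39% of the stretch of the path in which the bonds change, and N9-C6 is half changed at 66% of that stretch. The path has a single stage.

Keep your eye on N7 and N9: 50% into the stretch of the path in which the bonds change, the electronic energy at B3LYP-D3(BJ)/def2-SVP in the gas phase stands at 7.0 kcal/mol above the complex of the two partners; N7-C3 is 1.70 Å long (bond order 0.72), N9-C6 is 2.34 Å long (0.33).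

Now look at C3 and C6, the two carbons of the alkene: 98% into that stretch the energy stands at -18.9 kcal/mol; N7-C3 is 1.46 Å long (bond order 0.99), N9-C6 is 1.53 Å long (0.93).

At 98% of that stretch the path is not yet at its end: the energy there lies 13.4 kcal/mol above the minimum at the product end of the path. For the whole step the calculation finds a reaction energy in electronic energy between the minima at the two ends of the path at B3LYP-D3(BJ)/def2-SVP in the gas phase that comes to -32.3 kcal/mol.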